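`CC(C)/[CH:3]=[S+:8]/[O-:9].C1CC1[CH:6]=[CH2:1]>>CC(C)[C@H:3]1[S:8][O:9][C@H:6](C2CC2)[CH2:1]1`

`CC(C)/[CH:3]=[S+:8]/[O-:9].CCC[CH:6]=[CH2:1]>>CCC[C@H:6]1[O:9][S:8][C@H:3](C(C)C)[CH2:1]1`

One class holds both reactions shown: taken from left to right as drawn, either one is a 1,3-dipolar cycloaddition of a sulfine (a thiocarbonyl oxide) to an alkene.

Same in both: the sulfine on the left-hand side, with an isopropyl group on C3, C3 double-bonded to S8, a positive formal charge on S8 and a negative one on O9. Its partner on the left-hand side is a terminal alkene with a double bond between C1 and C6, C1 being the methylene end. The right-hand side of each reaction is one neutral molecule, a five-membered ring that runs C3, S8, O9, C6, C1 and back to C3. Two bonds form, C3-C1 and O9-C6. C3-S8 drops to a single bond. C1-C6 drops to a single bond. The formal charges on S8 and O9 are gone. The one group changed is the substituent on C6: a three-membered carbon ring in the cyclopropyl member, a straight three-carbon chain in the propyl member. On the left-hand side this group sits directly on the alkene carbon C6. On the right-hand side it sits on the ring carbon C6, bonded to O9. On both sides it stands on an atom whose bonds change.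

The four reaction energies are electronic energies, computed for the gas phase; which member has the lower, that is the more negative, reaction energy is said only for differences above 1.0 kcal/mol; the four numbers rest on the structures optimised at B3LYP-D3(BJ)/def2-SVP; right-hand side less left-hand side, taken between the separate, relaxed molecules of the two sides: that is either member's reaction energy.

At B3LYP/def2-SVP the cyclopropyl member shows a reaction energy of -36.9 kcal/mol, the propyl member one of -38.8 kcal/mol: the propyl member is lower in reaction energy by 1.9 kcal/mol.

At B3LYP-D3(BJ)/def2-SVP, -45.3 kcal/mol is computed as the reaction energy of the cyclopropyl member, -47.3 kcal/mol as that of the propyl member: the propyl member is lower in reaction energy by 2.0 kcal/mol.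

The difference, the propyl member's reaction energy less the cyclopropyl member's, is itself a reaction energy: that of a formal exchange, the propyl member's reaction run forwards and the cyclopropyl member's run backwards.

The step from B3LYP/def2-SVP to B3LYP-D3(BJ)/def2-SVP changes the reaction energy of the cyclopropyl member by -8.4 kcal/mol and that of the propyl member by -8.5 kcal/mol: the difference goes from -1.9 kcal/mol to -2.0 kcal/mol, a change of 0.1 kcal/mol.

From 376 reactions of this class 480 pairs were formed and counted: this change of level shifts a reaction energy by 9.4 kcal/mol and the difference within a pair by 0.5 kcal/mol, median sizes; in eight pairs out of ten the difference changes by at most 1.2 kcal/mol; a lower member can be named at B3LYP/def2-SVP in 372 pairs: at B3LYP-D3(BJ)/def2-SVP the same member is lower in 347, the other in none, and the call is too close in 25; that count includes this pair.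

If the pair is a new one of this class, take the difference as it stands at B3LYP/def2-SVP and use that value at B3LYP-D3(BJ)/def2-SVP: eight pairs out of ten stay within 1.2 kcal/mol; the ranking is kept in 347 of 372 ranked pairs; single reaction energies are shifted at least twice as much, 9.4 kcal/mol against 0.5 kcal/mol in the median; the 1.2 kcal/mol reflects how the differences scatter, not how accurate either level is.

This pair's own difference changes by 0.1 kcal/mol between the two settings, within the rule's 1.2 kcal/mol; the propyl member stays the lower member, at B3LYP/def2-SVP and at B3LYP-D3(BJ)/def2-SVP.

How often such an estimate holds was counted on some computed cases of the class; for further cases it may hold less often.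

The def2-SVP basis is too small for the bonds of oxidised sulfur. B3LYP-D3(BJ)/def2-SVP puts the reaction energies too low: on the same geometries ωB97M-V/def2-TZVP gives -36.9 kcal/mol for the cyclopropyl member and -38.0 kcal/mol for the propyl member.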